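The cyanomethyl member: `CCC[C:8]#[N+:6][S-:9].N#CC[CH:2]=[CH2:5]>>CCC[C:8]1=[N:6][S:9][CH2:5][C@H:2]1CC#N`

The methylthio member: `CCC[C:8]#[N+:6][S-:9].CS[CH:2]=[CH2:5]>>CCC[C:8]1=[N:6][S:9][CH2:5][C@@H:2]1SC`

As drawn, from left to right, either reaction is a 1,3-dipolar cycloaddition of a nitrile sulfide to an alkene.

Same in both: the nitrile sulfide, a chain C8-N6-S9 with a triple bond C8-N6, a propyl group on C8, a formal plus on N6 and a formal minus on S9. Same as well: the alkene bond C2-C5, where C5 is a methylene end and C2 carries one hydrogen and the group that varies. Two bonds form, the same two in both reactions: C8-C2 and S9-C5. No bond breaks as drawn. C2-C5 drops to a single bond, and C8-N6 is drawn double in the product.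

The one change is the group on C2, which puts it directly on an atom that takes a new bond. In the cyanomethyl member, C2 is bonded to a methylene carbon, and that carbon carries the cyano group, one atom removed from C2. In the methylthio member, C2 is bonded to a sulfur that carries a methyl group. That sulfur is a separate atom from S9 and stays out of the bonds that form.

Each product holds a five-membered ring. Going round it: C8, N6, S9, C5, C2. The propyl group stays on C8, and the varied group stays on C2.

For either member a barrier is the height above the separated molecules; every barrier below is an electronic energy in the gas phase; each structure is the one optimised at B3LYP-D3(BJ)/def2-SVP, whatever the level of its energy; a gap is called only where it is larger than 1.0 kcal/mol.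

At B3LYP-D3(BJ)/def2-SVP, the cyanomethyl member has a barrier of 3.8 kcal/mol and the methylthio member one of 5.6 kcal/mol; the cyanomethyl member's is the lower by 1.8 kcal/mol.

At B3LYP-D3(BJ)/def2-TZVP the barrier is 6.8 kcal/mol for the cyanomethyl member and 9.0 kcal/mol for the methylthio member; between the two lies a gap of 2.2 kcal/mol, the cyanomethyl member being the lower.

With the change of level the cyanomethyl member's barrier moves by +3.0 kcal/mol and the methylthio member's by +3.4 kcal/mol; with its sign, as the methylthio member's barrier less the cyanomethyl member's, the gap reads +1.8 kcal/mol and then +2.2 kcal/mol: a move of 0.4 kcal/mol.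

Taking the counted pairs of the class together, 523 pairs of 366 reactions, 2.7 kcal/mol is the median size of a barrier's move and 0.3 kcal/mol that of a gap's; eight of ten gaps move by 0.8 kcal/mol or less; where the gap is called at B3LYP-D3(BJ)/def2-SVP, in 284 pairs, the order holds at B3LYP-D3(BJ)/def2-TZVP in 254, turns in none and is too close to call in 30; this pair is among those counted.

If a further pair of this class is in question, the gap at B3LYP-D3(BJ)/def2-SVP stands for the gap at B3LYP-D3(BJ)/def2-TZVP, give or take 0.8 kcal/mol in eight cases of ten; a barrier by itself moves by 2.7 kcal/mol in the median, at least twice as far as a gap (0.3 kcal/mol); what is counted is what the change of level does to a pair's gap, not the error of either level.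

Here the gap moves by 0.4 kcal/mol, which is within the allowance of 0.8 kcal/mol; the cyanomethyl member has the lower barrier at B3LYP-D3(BJ)/def2-SVP and at B3LYP-D3(BJ)/def2-TZVP alike: the order holds.

How often such an estimate holds was counted on some computed cases of the class; for further cases it may hold less often.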